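Which end of the diene takes the aldehyde carbon, and how far apart do the four paths lie that open from that choice and from the endo and exo form of each?

The diene is `Cl[C:9]1=[CH:8][CH:7]=[CH:1]C1`: a five-membered ring in which C9 bears the chlorine and is double-bonded to C8, C7 is double-bonded to C1, and a methylene group links C1 back to C9. The aldehyde is `c1coc(C[CH:5]=[O:4])n1`: its carbonyl group, C5 and O4, stands on a methylene group that leads to a five-membered ring holding oxygen and nitrogen. The carbonyl group adds across the two diene ends, C9 and C1, and there are two ways to pair these atoms. In the ortho pairing, drawn in `Cl[C:9]1=[CH:8][CH:7]=[CH:1]C1.c1coc(C[CH:5]=[O:4])n1>>Cl[C@@:9]12C[C@@H:1]([CH:7]=[CH:8]1)[O:4][C@@H:5]2Cc1ncco1`, C9-C5 forms and C1-O4 forms. In the meta pairing, drawn in `Cl[C:9]1=[CH:8][CH:7]=[CH:1]C1.c1coc(C[CH:5]=[O:4])n1>>Cl[C@@:9]12C[C@@H:1]([CH:7]=[CH:8]1)[C@@H:5](Cc1ncco1)[O:4]2`, C1-C5 forms and C9-O4 forms. Each pairing then goes by two names, with the same bonds in both. The ortho products are `Cl[C@:9]12[CH:8]=[CH:7][C@H:1](C1)[O:4][C@@H:5]2Cc1ncco1` for exo and `Cl[C@@:9]12[CH:8]=[CH:7][C@@H:1](C1)[O:4][C@@H:5]2Cc1ncco1` for endo; the meta products are `Cl[C@:9]12[CH:8]=[CH:7][C@H:1](C1)[C@@H:5](Cc1ncco1)[O:4]2` for endo and `Cl[C@:9]12[CH:8]=[CH:7][C@H:1](C1)[C@H:5](Cc1ncco1)[O:4]2` for exo. Whichever the pairing, C5-O4 drops to a single bond, C9-C8 drops to a single bond, C7-C1 drops to a single bond, and C8-C7 gains double-bond character. On every path the reacting atoms form a ring of six atoms at the transition state.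

Two questions stand open. How far has each new bond come at each transition state? And how high is each barrier, measured from the common starting point?

Throughout, bond orders are Wiberg bond orders in the IAO basis and charges are IAO charges, at B3LYP-D3(BJ)/def2-SVP. Beginning with the ortho pairing, C9-C5 has covered 53% of the way to its product bond order at the transition state of the exo ortho path, and C1-O4 has covered 40% of the way to its product bond order. Its endo counterpart shows the same pair of bonds: C9-C5 has covered 53% of the way to its product bond order at the transition state of the endo ortho path, and C1-O4 has covered 37% of the way to its product bond order. The meta pairing brings the other two bonds: C1-C5 has covered 56% of the way to its product bond order at the transition state of the endo meta path, and C9-O4 has covered 31% of the way to its product bond order. Its exo counterpart completes the set: C1-C5 has covered 56% of the way to its product bond order at the transition state of the exo meta path, and C9-O4 has covered 30% of the way to its product bond order.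

The energies need a convention: unless the sentence names something else, read every energy as electronic energy at ωB97M-V/def2-TZVP on geometries from B3LYP-D3(BJ)/def2-SVP in the gas phase and every barrier as measured from the separated molecules. Across the four paths, in rising order of the barrier in electronic energy above the separated molecules at ωB97M-V/def2-TZVP//B3LYP-D3(BJ)/def2-SVP in the gas phase: the endo meta path, 16.2 kcal/mol, and the endo ortho path, 16.3 kcal/mol, about the same; the exo meta path, 18.6 kcal/mol; the exo ortho path, 20.6 kcal/mol. Within the endo pair, the barrier in electronic energy above the separated molecules at ωB97M-V/def2-TZVP//B3LYP-D3(BJ)/def2-SVP in the gas phase of the endo ortho path and that of the endo meta path lie 0.1 kcal/mol apart, which counts as about the same. The endo meta path and the endo ortho path lie too close to name a winner. Between the two meta paths, the barrier in electronic energy above the separated molecules at ωB97M-V/def2-TZVP//B3LYP-D3(BJ)/def2-SVP in the gas phase of the endo meta path lies 2.4 kcal/mol below that of the exo meta path. Across both names and both pairings, the barrier in electronic energy above the separated molecules at ωB97M-V/def2-TZVP//B3LYP-D3(BJ)/def2-SVP in the gas phase of the endo meta path lies 4.4 kcal/mol below that of the exo ortho path. The four paths span a range of 4.4 kcal/mol between the lowest and the highest value of the barrier in electronic energy above the separated molecules at ωB97M-V/def2-TZVP//B3LYP-D3(BJ)/def2-SVP in the gas phase in the series. For the products, in rising order of the reaction energy in electronic energy between the separate, relaxed molecules of the two sides at ωB97M-V/def2-TZVP//B3LYP-D3(BJ)/def2-SVP in the gas phase: the endo meta path, -15.7 kcal/mol, and the exo meta path, -15.2 kcal/mol, and the endo ortho path, -15.0 kcal/mol, about the same; the exo ortho path, -13.7 kcal/mol.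

What do the transition states themselves show? On their position along the path, the transition state is central in all four paths. The meta pairing gives a statement on its two new bonds: at the transition state of the endo meta path, C9-O4 is less advanced than C1-C5, and at the transition state of the exo meta path, C9-O4 is less advanced than C1-C5.

Charges set the two pairings side by side at the diene ends. The endo ortho structure carries -0.02 e on C9 at the transition state of the endo ortho path and 0.01 e on C1. The endo meta structure carries -0.14 e on C1 at the transition state of the endo meta path and 0.11 e on C9. The exo ortho structure has -0.02 e on C9 at the transition state of the exo ortho path and 0.02 e on C1. The exo meta structure has -0.14 e on C1 at the transition state of the exo meta path and 0.10 e on C9. The carbonyl atoms can be read the same way, in the endo pair, with 0.16 e on C5 at the transition state of the endo ortho path and -0.47 e on O4. Its meta member has 0.16 e on C5 at the transition state of the endo meta path and -0.49 e on O4.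

A second set of barriers belongs beside the row above. It opens with a barrier of 15.2 kcal/mol in electronic energy above the separated molecules at B3LYP-D3(BJ)/def2-SVP in the gas phase on the exo ortho path. Next stands a barrier of 12.0 kcal/mol in electronic energy above the separated molecules at B3LYP-D3(BJ)/def2-SVP in the gas phase on the endo ortho path. Then comes a barrier of 12.5 kcal/mol in electronic energy above the separated molecules at B3LYP-D3(BJ)/def2-SVP in the gas phase on the endo meta path. The set ends with a barrier of 14.8 kcal/mol in electronic energy above the separated molecules at B3LYP-D3(BJ)/def2-SVP in the gas phase on the exo meta path.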